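In `C/[N:1]=[C:6](\C(F)(F)F)[O:2][c:3]1ccc(Cl)cc1>>C[N:1]([C:6](C(F)(F)F)=[O:2])[c:3]1ccc(Cl)cc1`, C3-N1 forms. In the same step, C3-O2 breaks. As drawn, from left to right, this step is a Chapman rearrangement. The reactant is an aryl imidate with three groups on the carbon C6: a trifluoromethyl group, O2 joined by a single bond, and N1 joined by a double bond. Besides C6, N1 bears one methyl group, and it has no bond to the ring. O2 links C6 to C3, so the whole aryl group hangs on oxygen. C3 belongs to a six-membered benzene ring, and a chlorine atom stands on the ring carbon para to C3, on the opposite side of the ring. The reacting atoms are therefore four, strung in the chain N1, C6, O2, C3, and the new bond joins the two ends of that chain. C3 is the one ring atom that changes a partner: it gives up O2 and takes N1, and the aryl group passes from oxygen to nitrogen with the chlorine still on its ring carbon. The benzene ring itself is the same on both sides of the reaction. O2, left bonded to C6 alone, changes its bond to that carbon: O2-C6 rises to a double bond. C6-N1 drops to a single bond. The product is a tertiary amide: N1 now bears the methyl group, the aryl ring and C6, and C6 is a carbonyl carbon bearing O2 and the trifluoromethyl group. Counted from the reactant at its lowest located minimum: electronic energies, gas phase, geometries from B3LYP-D3(BJ)/def2-SVP throughout. At B3LYP/def2-SVP this step's barrier is 44.4 kcal/mol, at B3LYP-D3(BJ)/def2-SVP 43.9 kcal/mol: a move by -0.5 kcal/mol. That move has a median of -0.3 kcal/mol in its class (117 steps computed alike) and runs from -1.6 kcal/mol to +0.2 kcal/mol in eight of ten: this step lies inside that span. Between B3LYP/def2-SVP and B3LYP-D3(BJ)/def2-SVP the class's median move is small, -0.3 kcal/mol: on a next step of this class computed alike it is the allowance that counts: 1.3 kcal/mol around the barrier at B3LYP/def2-SVP with the median added, as in eight of ten or more of these steps. On this step itself 44.4 kcal/mol with the median added gives 44.1 kcal/mol, 0.2 kcal/mol from the 43.9 kcal/mol at B3LYP-D3(BJ)/def2-SVP: within that allowance; without the median added the miss is 0.5 kcal/mol; this step is one of the 117 steps counted.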